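`CO[C@@:8]12[CH:9]=[CH:10][C@@H:4]([O:2][C:6]1=O)[C:5](OC)=[CH:7]2>>CO[c:8]1[cH:9][cH:10][cH:4][c:5](OC)[cH:7]1.O=[C:6]=[O:2]`

`CO[C@@:8]12[CH:9]=[CH:10][C@@H:4]([O:2][C:6]1=O)[C:5](C(F)(F)F)=[CH:7]2>>CO[c:8]1[cH:9][cH:10][cH:4][c:5](C(F)(F)F)[cH:7]1.O=[C:6]=[O:2]`

As drawn, from left to right, either reaction is a retro-Diels-Alder loss of carbon dioxide from the bicyclic adduct of a 2-pyrone and an alkyne.

The single change between the two structures is the group on C5: a methoxy group in the methoxy member, a trifluoromethyl group in the trifluoromethyl member. The rest of the drawing is common to both, so one description of the skeleton will do. Each reactant is bicyclic, with bridgehead carbons C8 and C4 linked by three bridges of two atoms each. One bridge holds the double bond between C9 and C10, and a second holds the double bond between C5 and C7. The third is the ester unit: C6, which carries the carbonyl oxygen, is attached to C8, and O2 is attached to C4. C8 bears a methoxy group in both members; this one is not the group that varies. C4 bears a hydrogen.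

Two bonds break, C8-C6 and C4-O2, and the drawing has no new bond between separate atoms. O2-C6 rises to a double bond. C5 belongs to neither breaking bond. It is bonded directly to C4, so the varied group sits next to an atom of a bond that breaks. The carbons C8, C9, C10, C4, C5 and C7 end up as a benzene ring, with C7 between the two substituted positions, C8 and C5. The other product is carbon dioxide, made of C6, O2 and the carbonyl oxygen.

Each structure is the one optimised at B3LYP-D3(BJ)/def2-SVP, whatever the level of its energy; the zero of both barriers is the reactant at its lowest located minimum; which barrier is the lower is said only for gaps over 1.0 kcal/mol; the kind of energy and the medium stay the same throughout: electronic energy, in the gas phase.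

At B3LYP-D3(BJ)/def2-SVP one finds a barrier of 14.5 kcal/mol for the methoxy member and of 12.6 kcal/mol for the trifluoromethyl member; the trifluoromethyl member's is the lower by 1.9 kcal/mol.

The barriers at ωB97M-V/def2-TZVP are 19.8 kcal/mol for the methoxy member and 17.5 kcal/mol for the trifluoromethyl member, a gap of 2.3 kcal/mol with the trifluoromethyl member as the lower.

Between B3LYP-D3(BJ)/def2-SVP and ωB97M-V/def2-TZVP the two barriers move by +5.3 kcal/mol (the methoxy member) and +4.9 kcal/mol (the trifluoromethyl member); the trifluoromethyl member's barrier less the methoxy member's makes a gap of -1.9 kcal/mol before the change and of -2.3 kcal/mol after, a move of 0.4 kcal/mol.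

Taking the counted pairs of the class together, 329 pairs of 247 reactions, the same change of level moves a barrier by 4.9 kcal/mol in the median and a pair's gap by 0.2 kcal/mol, sizes without sign; eight of ten gaps move by 0.4 kcal/mol or less; of the 129 pairs whose gap is called at B3LYP-D3(BJ)/def2-SVP, the order at ωB97M-V/def2-TZVP is the same in 118, the reverse in none and too close to call in 11; the class's count takes in this pair too.

If a further pair of this class is in question, the gap at B3LYP-D3(BJ)/def2-SVP stands for the gap at ωB97M-V/def2-TZVP, give or take 0.4 kcal/mol in eight cases of ten; a single barrier is another matter: its median move, 4.9 kcal/mol, is at least twice the gap's, 0.2 kcal/mol; these numbers leave aside how near either level comes to the truth.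

This pair's gap moves by 0.4 kcal/mol, within the allowance of 0.4 kcal/mol; the trifluoromethyl member has the lower barrier at B3LYP-D3(BJ)/def2-SVP and at ωB97M-V/def2-TZVP alike: the order holds.

How often such an estimate holds was counted on some computed cases of the class; for further cases it may hold less often.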